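`C[S@:4](=[O:5])[CH2:9][CH2:3]C(F)(F)F`

On the sulfur S4 of `C[S@:4](=[O:5])[CH2:9][CH2:3]C(F)(F)F` stand three groups as drawn: a methyl group, the oxygen O5 and the methylene carbon C9. Next to C9 lies C3, which carries the trifluoromethyl group and two hydrogens, and one of these two is named H3. So the drawn chain runs from O5 to S4, from S4 to C9, from C9 to C3 and from C3 to H3. The reaction as drawn is `C[S@:4](=[O:5])[CH2:9][CH2:3]C(F)(F)F>>C[S:4][OH:5].FC(F)(F)[CH:3]=[CH2:9]`. One molecule goes in and two come out: `C[S:4][OH:5]`, which holds the methyl group, S4 and O5, and `[CH2:9]=[CH:3]C(F)(F)F`, which holds C3, C9 and the trifluoromethyl group. No other reagent appears in the scheme.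

Setting the two sides against each other gives the changes in bonding. C9-S4 breaks, and this is the bond that divides the molecule into its two fragments. H3-C3 breaks and H3-O5 forms, which carries H3 from one end of the drawn chain to the other. C3-C9 rises to a double bond, the one drawn in `[CH2:9]=[CH:3]C(F)(F)F`, and S4-O5 drops to a single bond. So two bonds break, one bond forms and one bond between carbons changes its order, as does S4-O5, all in the same step. The trifluoromethyl group stays on C3 from left to right, and the methyl group stays on S4. The sulfur is drawn with a defined configuration in the reactant, and in `CSO` it is drawn with none.

How high is the saddle point that connects these structures?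

No structure was relaxed in a solvent: each number there rests on single points at the gas-phase geometries and is set against the gas phase; energies are electronic, at B3LYP-D3(BJ)/def2-SVP, the barrier counted from the minimum at the reactant end of the path; 0.5 kcal/mol or less counts as about the same. For this saddle point the calculation gives a barrier of 22.9 kcal/mol in the gas phase. For acetonitrile, the conductor-like model raises the barrier by 2.1 kcal/mol; SMD raises it by 1.5 kcal/mol. For toluene, the conductor-like model raises the barrier by 1.2 kcal/mol; SMD raises it by 0.6 kcal/mol. Acetonitrile leaves the barrier 0.9 kcal/mol above where toluene leaves it, both in the conductor-like model. Charges are IAO charges. The named atoms are, as drawn, the sulfur S4, the oxygen O5, the two chain carbons C3 and C9 and the hydrogen H3, and at them H3-O5 forms, H3-C3 breaks, C9-S4 breaks, S4-O5 drops to a single bond and C3-C9 rises to a double bond. Signs aside, the named atoms bear 0.55 e less charge at the transition state than at the reactant end of the path. In every 100 steps computed alike whose named atoms bear over 0.10 e less charge, signs aside, at the transition state, acetonitrile in the conductor-like model lowers the barrier in 31, raises it in 33 and leaves it about the same in 36: this step belongs to the 33 with the higher barrier; in SMD acetonitrile raises this step's barrier. A basis as small as def2-SVP describes oxidised sulfur poorly. This step's gas-phase barrier is better taken from ωB97M-V/def2-TZVP, which on the same geometries gives 33.9 kcal/mol.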